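Bonds to make and break in `C[C:3]1=[C:1](C)[N:9](c2ccccc2)[C:4](=[O:7])[C:5]1=O>>C[C:3](/[C:1](C)=[N:9]/c1ccccc1)=[C:5]=O.[C-:4]#[O+:7]`: N9-C4 breaks and C4-C5 breaks, and no atom pair gets a new bond. Everything else is a change of order: N9-C1 rises to a double bond, C5-C3 rises to a double bond, C4-O7 rises to a triple bond and C3-C1 drops to a single bond.

Now the reactant, `C[C:3]1=[C:1](C)[N:9](c2ccccc2)[C:4](=[O:7])[C:5]1=O`. It is a five-membered ring of N9, C1, C3, C5 and C4. N9 bears the phenyl group, C1 and C3 each bear a methyl group and share the ring double bond, and C4 and C5 are neighbouring carbonyl carbons. C4 is bonded to N9 and C5, and to nothing else apart from O7.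

Cut both ring bonds at C4 and that carbon leaves with O7 as carbon monoxide, `[C-:4]#[O+:7]`, drawn with a formal minus on C4 and a formal plus on O7. What stays behind is an open chain, `C[C:3](=[C:5]=O)/[C:1](C)=[N:9]/c1ccccc1`: the phenyl group on N9, then C1 with its methyl group, then C3 with its methyl group, then C5 with its oxygen. The five-membered ring is gone.

Bookkeeping, atom by atom. N9 has given up its bond to C4 and makes that up with a double bond to C1. C5 has given up its bond to C4 and makes that up with a double bond to C3. C3-C1 drops to a single bond, and C1 and C3 each still have four bonds' worth. So one end of the chain is an imine and the other a ketene.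

How much does this cost?

Energies are electronic, at B3LYP-D3(BJ)/def2-SVP; the barrier is counted from the minimum at the reactant end of the path; each number in a solvent rests on single points at the gas-phase geometries and is set against the gas phase; 0.5 kcal/mol or less counts as about the same.

For expelling C4 and O7 from the ring, the calculation finds a barrier of 45.4 kcal/mol in the gas phase.

For acetonitrile, the conductor-like model raises the barrier by 5.0 kcal/mol; SMD raises it by 6.4 kcal/mol.

For toluene, the conductor-like model raises the barrier by 2.7 kcal/mol; SMD raises it by 4.1 kcal/mol.

Of the two solvents in the conductor-like model, acetonitrile gives the higher barrier, by 2.3 kcal/mol.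

By charge is meant the IAO charge.

The labelled atoms are N9, C1, C3, C5 and C4 of the ring as drawn, plus O7 on C4; at them N9-C4 breaks, C4-C5 breaks, N9-C1 rises to a double bond, C5-C3 rises to a double bond, C4-O7 rises to a triple bond and C3-C1 drops to a single bond.

At the transition state the labelled atoms bear about as much charge, signs aside, as at the reactant end of the path.

Take 100 steps computed alike whose labelled atoms bear about as much charge, signs aside, at the transition state: acetonitrile in the conductor-like model lowers the barrier in 46 of them, leaves it about the same in 36 and raises it in 18; this step is among the 18 with the higher barrier; in SMD acetonitrile raises this step's barrier.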